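`O=[C:4]1[CH2:9][CH:8]=[C:3](c2ccccc2Cl)[CH2:6][O:1]1`

C3 carries the aryl group, a benzene ring with a chlorine on the carbon next to the point of attachment. C3 is also joined by the ring double bond to C8, which has one hydrogen. On the far side of each of these two carbons lies a methylene group: C6 stands between C3 and the ring oxygen O1, and C9 stands between C8 and the carbonyl carbon C4. C4 carries the carbonyl oxygen outside the ring and is bonded to O1, and that makes an ester link inside the ring. The starting material, `O=C1CC=C(c2ccccc2Cl)CO1`, is a six-membered cyclic ester with five carbons and one oxygen in its ring and one carbon-carbon double bond. With the atoms labelled it reads `O=[C:4]1[CH2:9][CH:8]=[C:3](c2ccccc2Cl)[CH2:6][O:1]1`.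

The ring comes apart at two places: C9-C4 breaks and C6-O1 breaks. Nothing new is joined between atoms that were apart in the starting material. The three atoms that leave are C4, O1 and the carbonyl oxygen, and O1-C4 rises to a double bond. That fragment is carbon dioxide, `O=C=O`. The four carbons left behind, C6, C3, C8 and C9, make an open chain. In that chain C3-C6 rises to a double bond, C9-C8 rises to a double bond, and C8-C3 drops to a single bond. The second product is the diene `[CH2:9]=[CH:8][C:3](=[CH2:6])c1ccccc1Cl`. The aryl group stays on C3, which is now an inner carbon of the diene, and the chlorine stays where it was on the benzene ring. C8 is the other inner carbon and keeps its one hydrogen, while C6 and C9 become the two methylene ends. None of the bonds of the benzene ring changes.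

This reaction's class has a card, which rests on 34 reactions of our own computing; each is, as drawn, a retro-hetero-Diels-Alder loss of carbon dioxide from a 3,6-dihydro-2-pyranone to a diene, and has a path that joins its two ends; all of them start from a 3,6-dihydro-2-pyranone with a group at position 5. A barrier counts from the minimum at the reactant end of the path; all energies are electronic, at ωB97M-V/def2-TZVP//B3LYP-D3(BJ)/def2-SVP in the gas phase. From 44.6 kcal/mol to 47.2 kcal/mol run the middle eight tenths of the card's barriers; the median of all is 46.3 kcal/mol. The card's test on itself: each member is left out in turn and given the median of the others; the mean absolute error is 0.8 kcal/mol, and 85% of the estimates lie within two kcal/mol. Left out in its turn, this reaction is given 46.3 kcal/mol. The barrier from the calculation itself is 45.0 kcal/mol. That lies inside the span of the card's middle eight tenths. The estimate came out 1.3 kcal/mol too high, a miss about as large as the card's mean error of 0.8 kcal/mol. At the saddle point, C9-C4: between 1.77 Å and 1.82 Å in eight of ten of the card's reactions, 1.79 Å by the card's estimate, 1.79 Å in the calculation; C6-O1: between 2.13 Å and 2.18 Å in eight of ten of the card's reactions, 2.16 Å by the card's estimate, 2.15 Å in the calculation. By how far its bonds have changed, this is a central transition state.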